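Notes to self on the fragmentation of `N[CH:9](N)[NH:4][CH:5]=O` into `N=C(N)N` and `C=O`.

The forecaster thought at once of a hydride moving across a four-centre arrangement. As drawn, H9 sits on C9, and C9 carries two amino groups plus N4. N4 is tied to the formyl carbon C5. To reach the products, C9-H9 breaks, C5-H9 forms and N4-C5 breaks. In the drawing C9-N4 rises to a double bond. The labelled equation is `N[CH:9](N)[NH:4][CH:5]=O>>N[C:9](N)=[NH:4].O=[CH2:5]`.

The forecaster reasoned that a hydrogen bridging two carbons separated by one atom should cost a lot, since the orbitals would align poorly. It reasoned that the three nitrogens on C9 should make H9 hydridic and should stabilise cationic character growing at C9. The forecaster judged C5 to be electrophilic, and it thought that the amide conjugation across N4-C5 would be traded for stronger conjugation in the guanidine product. The forecaster concluded that these helpers would bring the barrier down from that of a bare four-centre shift, but that the geometric penalty would remain. On the look of the saddle point, the forecaster assumed a weak driving force and pictured a compromise between hydride departure and amide cleavage, so it expected a central transition state. It expected C9-H9 to be stretched yet still intact, and it expected N4-C5 to be opened a good way toward cleavage.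

Now the computed structure. The reacting atoms H9, C9, N4 and C5 form a ring of four atoms at the saddle point, and the vibrational analysis there shows a single imaginary frequency of 1081i cm-1. I start with the bond that gives up the hydrogen. The optimised reactant has a C9-H9 distance of 1.11 Å at the reactant end of the path, and the saddle point has a C9-H9 distance of 1.59 Å at the transition state. On this length, the forecast of 1.38 Å for C9-H9 was 0.21 Å too short. The receiving side shows a C5-H9 distance of 1.41 Å, to be set against a C5-H9 distance of 1.12 Å at the product end of the path.

Then the amide bond. It starts with an N4-C5 distance of 1.36 Å at the reactant end of the path and reaches an N4-C5 distance of 1.51 Å at the transition state. The forecast of 1.95 Å for N4-C5 was 0.44 Å too long. What moves in the imaginary mode is worth noting for later: C9-H9 makes up 50% of the stretching of the three forming and breaking bonds in the imaginary mode, and N4-C5 makes up 0% of the stretching of the three forming and breaking bonds in the imaginary mode.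

For the electronic side I need a convention: bond orders are Wiberg bond orders in the IAO basis and charges are IAO charges. The calculation finds a bond order of 0.33 for C9-H9 at the transition state, a bond order of 0.47 for C5-H9 and a bond order of 0.87 for N4-C5. Expressed as progress, C9-H9 has covered 64% of the way to its product bond order, and N4-C5 has covered 30% of the way to its product bond order. As for the sequence, along the path C9-H9 changes before N4-C5, and along the path C9-H9 and C5-H9 change together. Also, the path runs in one stage. The charge on the moving hydrogen goes from a charge of 0.11 e on H9 at the reactant end of the path to a charge of -0.04 e on H9 at the transition state. For C9 the pair is a charge of 0.21 e on C9 at the reactant end of the path and a charge of 0.37 e on C9 at the transition state.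

Where does the saddle point sit along the way? Averaged over the bonds, the three forming and breaking bonds have made 48% of their change in bond order on average. Regarding position, the blind forecast that the transition state would be central holds: the transition state is central.

Energies come last. Convention: the level is B3LYP-D3(BJ)/def2-SVP in the gas phase and the energies are given in electronic energy, unless something else is named; a barrier is counted from the minimum at the reactant end of the path. The two ends of the path are separated by a 16.9 kcal/mol reaction energy in electronic energy between the minima at the two ends of the path at B3LYP-D3(BJ)/def2-SVP in the gas phase. At this level, the step between these minima lies further uphill than the forecaster's assumption of a weak driving force suggested. Single points on the same structures yield a barrier of 59.2 kcal/mol in electronic energy above the minimum at the reactant end of the path at M06-2X/def2-TZVP//B3LYP-D3(BJ)/def2-SVP in the gas phase. A further functional returns a barrier of 58.6 kcal/mol in electronic energy above the minimum at the reactant end of the path at ωB97M-V/def2-TZVP//B3LYP-D3(BJ)/def2-SVP in the gas phase. The climb at the level of the geometries comes out as a barrier of 55.4 kcal/mol in electronic energy above the minimum at the reactant end of the path at B3LYP-D3(BJ)/def2-SVP in the gas phase. Against that number, the blind forecast of 47.0 kcal/mol for the barrier in electronic energy above the minimum at the reactant end of the path at B3LYP-D3(BJ)/def2-SVP in the gas phase was 8.4 kcal/mol too low.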